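Which bonds change, and between which labelled atoms, in the reaction `C[C:1](=[O:6])[C:9](C(F)F)=[C:4]=[O:7].CO[C:5]#[CH:8]>>CO[c:5]1[o:6][c:1](C)[c:9](C(F)F)[c:4](=[O:7])[cH:8]1`? As drawn, from left to right, this step is a [4+2] cycloaddition of an alpha-oxoketene with an alkyne to a 4H-pyran-4-one.

Two bonds have to be made, O6-C5 and C4-C8, and the drawn structures show no bond that breaks. The other changes are changes of bond order within the two reactants.

The alpha-oxoketene is an open chain. C1 is a ketone carbon: it carries a methyl group, a double bond to O6 and a single bond to C9. C9 carries a difluoromethyl group and a double bond to C4. C4 is the ketene carbon, with double bonds to C9 and to O7. The chain O6, C1, C9, C4 is the four-atom unit of the cycloaddition, and O6 and C4 are its ends. The alkyne has a triple bond between C5 and C8, and these two carbons are the two-atom unit. C5 carries a methoxy group through its oxygen, and C8 carries one hydrogen.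

The new bonds join the ends of the chain to the alkyne: O6 binds to C5, the carbon with the methoxy group, and C4 binds to C8, the carbon with the hydrogen. O6-C1 drops to a single bond, C1-C9 rises to a double bond, C9-C4 drops to a single bond, and C5-C8 drops to a double bond.

The product has a new six-membered ring of O6, C1, C9, C4, C8 and C5. In this ring C5 bears the methoxy group, C8 its hydrogen, C1 the methyl group, C9 the difluoromethyl group and C4 the carbonyl oxygen O7.

Counted from the separated molecules; in this class two molecules meet at the saddle point; all at B3LYP-D3(BJ)/def2-SVP in the gas phase, the geometries and harmonic frequencies too. The energy that vibrations keep at absolute zero, the zero-point energy, differs between starting point and saddle point: that difference is added. In electronic energy 2.8 kcal/mol, with zero-point energy 3.7 kcal/mol: this reaction's correction comes to +0.9 kcal/mol. Over 239 counted reactions of the class: a median of +1.0 kcal/mol, +0.7 kcal/mol to +1.3 kcal/mol for four in five. What to try on a further reaction of the class: add 1.0 kcal/mol, allow a margin of 0.3 kcal/mol; at least four cases in five stayed inside that. This reaction's own sum, 3.8 kcal/mol, misses the computed 3.7 kcal/mol by 0.1 kcal/mol: inside the margin.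

How often such an estimate holds was counted on some computed cases of the class; for further cases it may hold less often.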